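Which bonds have to be made and broken in `C[N+:5](C)([O-:3])[CH2:1][C:2]#[C:9]C1OCCO1>>C[N:5](C)[O:3][C:9](C1OCCO1)=[C:2]=[CH2:1]`? C9-O3 forms and C1-N5 breaks.

As drawn, from left to right, this step is a [2,3] shift of propargylamine N-oxides to O-allenyl hydroxylamines.

What is the molecule on the left? It is a tertiary amine oxide with a carbon chain that ends in an alkyne. N5 carries the formal positive charge and O3 the formal negative charge. N5 is bonded to O3, to C1 and to two methyl groups. C1 is a methylene carbon joined to C2, and C2 shares a triple bond with C9. O3 and C9 are linked only through N5, C1 and C2.

What is the molecule on the right? It is a neutral hydroxylamine whose oxygen carries an allene. O3 now bridges N5 and C9, and neither O3 nor N5 bears a formal charge. The three carbons C1, C2 and C9 form the allene: C2-C1 rises to a double bond, and C9-C2, drawn triple on the left, is a double bond here. C1 has become a methylene end with no bond to nitrogen.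

What sits at the reacting atoms besides these chain atoms? C9 bears a dioxolane substituent, attached through the ring carbon that stands between the two ring oxygens. This ring has five members.

Both reaction energies are differences between the reactant and the product, each at its lowest located minimum, product side less reactant side; the geometries, the harmonic frequencies and the energies all come from one level, B3LYP-D3(BJ)/def2-SVP in the gas phase; throughout this class one molecule becomes another; 298.15 K, every species an ideal gas at 1 atm; the entropy term means minus the temperature times the entropy of the product side less that of the reactant side, so lost entropy shows as a plus. This step has an electronic reaction energy of -22.1 kcal/mol; in free energy it stands at -26.1 kcal/mol: a correction of -4.0 kcal/mol. Of this correction -1.2 kcal/mol is zero-point energy and thermal enthalpy and -2.8 kcal/mol the entropy term. Taking every class together, over 17,607 computed steps in which one molecule becomes another, none larger than 26 non-hydrogen atoms, +0.1 kcal/mol is the median correction, and from -1.6 kcal/mol to +3.1 kcal/mol lie four in five; for a step whose class is not counted, that gives the rule by the count of molecules: the electronic reaction energy as it stands, margin 3.0 kcal/mol. The 36 steps counted for this class have their median correction at -1.8 kcal/mol, and four in five of the corrections lie between -2.7 kcal/mol and -1.6 kcal/mol; this step lies under that range. The class's own rule puts the reaction energy in free energy of a further step of the class at its electronic reaction energy less 1.8 kcal/mol, margin 0.9 kcal/mol, and at least four in five of the counted corrections lie that near the median; the margins told here describe the correction's spread, not the reaction energy's accuracy. This step by the count of molecules: -22.1 kcal/mol unchanged, against -26.1 kcal/mol from the calculation, a gap of 4.0 kcal/mol, outside the count's margin of 3.0 kcal/mol. By the class's median, -22.1 kcal/mol less 1.8 kcal/mol, the estimate for this step is -23.9 kcal/mol: a gap of 2.2 kcal/mol to the computed -26.1 kcal/mol, outside the class's margin of 0.9 kcal/mol; of the two the class's rule lands nearer. This step's electronic reaction energy is better taken from ωB97M-V/def2-TZVP, which on the same geometries gives -16.6 kcal/mol.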